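`F[C:7](=[CH2:2])[CH:6]=[O:9].CCO[C:8]1=[CH:5]CCC1`

Six atoms make up the ring in which the bonds change: C2, C7, C6, O9, C8 and C5, in that order around the ring. The reaction as drawn is `F[C:7](=[CH2:2])[CH:6]=[O:9].CCO[C:8]1=[CH:5]CCC1>>CCO[C@:8]12CCC[C@H:5]1[CH2:2][C:7](F)=[CH:6][O:9]2`. Atoms C2, C7, C6 and O9 come from `[CH2:2]=[C:7](F)[CH:6]=[O:9]`, which carries the fluorine on C7, and atoms C5 and C8 come from `CCO[C:8]1=[CH:5]CCC1`, whose ring holds the ethoxy group on C8. C2-C5 forms and O9-C8 forms, and the two molecules are joined at both ends of the chain. C2-C7, C6-O9 and C5-C8 each drop to a single bond, and C7-C6 rises to a double bond. The step drawn here, read from left to right, is a hetero-Diels-Alder reaction of a heterodiene with an alkene. The ring that holds the reacting double bond sits under the diene's two inner atoms, and the group on that ring's reacting carbon points away from them.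

How high is the barrier of this step, and does one saddle point carry one height or several? For the energies that follow, here the level is ωB97M-V/def2-TZVP//B3LYP-D3(BJ)/def2-SVP in the gas phase, energies are told in electronic energy and a barrier is measured from the separated molecules, save where something else is named. The calculation gives an 18.7 kcal/mol barrier in electronic energy above the separated molecules at ωB97M-V/def2-TZVP//B3LYP-D3(BJ)/def2-SVP in the gas phase. With zero-point energy, the saddle point has a 20.3 kcal/mol barrier in electronic energy with zero-point energy above the separated molecules at ωB97M-V/def2-TZVP//B3LYP-D3(BJ)/def2-SVP in the gas phase. Enthalpy comes next, as a 19.7 kcal/mol barrier in enthalpy above the separated molecules at ωB97M-V/def2-TZVP//B3LYP-D3(BJ)/def2-SVP in the gas phase. Free energy brings a 33.6 kcal/mol barrier in free energy (harmonic, 1 atm) above the separated molecules at ωB97M-V/def2-TZVP//B3LYP-D3(BJ)/def2-SVP in the gas phase. A separate treatment of the low modes yields a 34.2 kcal/mol barrier in free energy (low modes after Grimme, 1 atm) above the separated molecules at ωB97M-V/def2-TZVP//B3LYP-D3(BJ)/def2-SVP in the gas phase. A standard state names the pressure or concentration to which a free energy refers, and for a dissolved species that reference is a fixed concentration in place of a fixed gas pressure. On that footing the harmonic treatment gives a 31.7 kcal/mol barrier in free energy (harmonic, 1 M) above the separated molecules at ωB97M-V/def2-TZVP//B3LYP-D3(BJ)/def2-SVP in the gas phase. The low-mode treatment gives a 32.3 kcal/mol barrier in free energy (low modes after Grimme, 1 M) above the separated molecules at ωB97M-V/def2-TZVP//B3LYP-D3(BJ)/def2-SVP in the gas phase.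

From where is the barrier counted? The two partners can stand apart, or they can stand together in the complex that they form. Counted from the complex of the two partners the barrier in electronic energy at B3LYP-D3(BJ)/def2-SVP in the gas phase is 4.7 kcal/mol higher than counted from the separated molecules. Keep basis-set superposition in mind: with a double-zeta basis, partners that sit close use each other's basis functions, so the complex and the saddle point both come out a few kcal/mol too low relative to the separated molecules. Now the complex serves as the zero of the count. From there the saddle point has a 19.7 kcal/mol barrier in electronic energy above the complex of the two partners at ωB97M-V/def2-TZVP//B3LYP-D3(BJ)/def2-SVP in the gas phase. The low-mode treatment from that zero yields a 22.2 kcal/mol barrier in free energy (low modes after Grimme, 1 atm) above the complex of the two partners at ωB97M-V/def2-TZVP//B3LYP-D3(BJ)/def2-SVP in the gas phase.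

Where does the step lead? The path ends with a -33.0 kcal/mol reaction energy in electronic energy between the minima at the two ends of the path at ωB97M-V/def2-TZVP//B3LYP-D3(BJ)/def2-SVP in the gas phase. The geometry method gives a -28.6 kcal/mol reaction energy in electronic energy between the minima at the two ends of the path at B3LYP-D3(BJ)/def2-SVP in the gas phase.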